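On seeing `C[C:6](=O)[O:8]/[C:7](C)=[CH:1]\[C:9](c1cccc([N+](=O)[O-])c1)=[O:3]>>C[C:6](=O)[O:3]/[C:9](c1cccc([N+](=O)[O-])c1)=[CH:1]\[C:7](C)=[O:8]` the forecaster thought of the acetyl carbon C6 and of the oxygens O8 and O3 at the two ends of the chain.

The step drawn here, read from left to right, is a 1,5-shift of an acyl group between the two oxygens of an enol ester of a 1,3-dicarbonyl compound.

Take the drawing atom by atom. In the reactant C6 is the carbonyl carbon of an acetyl group and is bonded to O8. O8 is bonded to C7, which carries a methyl group and a double bond to C1. C1 is joined to C9, which carries the nitrophenyl ring and the carbonyl oxygen O3. On the product side O3-C6 forms and O8-C6 breaks. C9-C1 rises to a double bond and C1-C7 drops to a single bond, while C7-O8 rises to a double bond and O3-C9 drops to a single bond.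

The forecaster pictured C6 as nearly tetrahedral at the top of the climb, flanked by O3 and O8 at partial bonding distances. The forecaster judged that the methyl group on C7 would leave O8 a decent leaving oxygen. The forecaster reasoned that the nitrophenyl ring on C9 would draw electron density away and make O3 a poorer attacking oxygen. A poorer attacking oxygen should make the climb harder, and the forming bond should stay slightly longer than the breaking one. The forecaster reasoned that the product would gain conjugation of its double bond with the ring and give up that of the aryl ketone, and it concluded that the two ends would lie close in energy. With ends that close, the transition state should sit near the midpoint of the path. From all this the forecaster guessed one figure for the gas-phase barrier in enthalpy and one length for each partial bond.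

Now to the calculation. It locates a saddle point with a single imaginary frequency of 372i cm-1, and the path has a single stage.

Start with the bond that has to go. The starting ester has O8-C6 measuring 1.39 Å at the reactant end of the path, and the saddle structure has O8-C6 measuring 1.76 Å at the transition state. The forecast of 1.88 Å for O8-C6 is 0.12 Å longer than the calculated value and counts as a hit.

Now the bond that has to appear. The product carries O3-C6 measuring 1.40 Å at the product end of the path, and the saddle structure has O3-C6 measuring 1.75 Å at the transition state. For this length, the forecast of 1.93 Å for O3-C6 is 0.18 Å longer than the calculated value. O3-C6 at the transition state, 1.75 Å, and O8-C6, 1.76 Å, are about the same. Along the path O8-C6 and O3-C6 change together.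

Lengths are one way to follow the atoms, and bond orders are another. The charges are IAO charges and the bond orders are of Wiberg's kind, in the IAO basis, at B3LYP-D3(BJ)/def2-SVP. The two bonds to the travelling carbon show a bond order of 0.47 for O3-C6 at the transition state and a bond order of 0.46 for O8-C6. Along the carbon backbone come a bond order of 1.36 for C9-C1 and a bond order of 1.33 for C1-C7. The links from that backbone to the two oxygens show a bond order of 1.37 for O3-C9 and a bond order of 1.42 for C7-O8.

Turning to the charges, the starting ester has a charge of -0.44 e on O3 at the reactant end of the path, and the saddle structure has a charge of -0.40 e on O3 at the transition state. The other oxygen goes from a charge of -0.33 e on O8 at the reactant end of the path to a charge of -0.39 e on O8 at the transition state. The travelling carbon carries a charge of 0.54 e on C6 at the reactant end of the path and then a charge of 0.55 e on C6 at the transition state.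

How far have the two bonds to the travelling carbon come? O3-C6 has covered 48% of the way to its product bond order, and O8-C6 has covered 53% of the way to its product bond order. The two forming and breaking bonds have made 51% of their change in bond order on average, with a synchronicity of 0.95 at the transition state. Turning to the motion across the saddle point, O3-C6 makes up 48% of the stretching of the two forming and breaking bonds in the imaginary mode, and O8-C6 makes up 52% of the stretching of the two forming and breaking bonds in the imaginary mode. On where the saddle point sits along the path, the blind forecast that the transition state would be central holds: the transition state is central.

That leaves the energy of the step. Barriers are counted from the minimum at the reactant end of the path; unless something else is named they are given in enthalpy, in the gas phase, at ωB97M-V/def2-TZVP//B3LYP-D3(BJ)/def2-SVP. The two ends of the path are linked by a 0.5 kcal/mol reaction energy in enthalpy between the minima at the two ends of the path at ωB97M-V/def2-TZVP//B3LYP-D3(BJ)/def2-SVP in the gas phase.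

Solvent enters next, as a continuum around the molecule. Going from the gas phase to the SMD (solvation model based on density) continuum model of acetonitrile at B3LYP-D3(BJ)/def2-SVP, in electronic energy, moves the barrier, counted from the reactant at its lowest located minimum, by 0.1 kcal/mol, which counts as about the same. Going from the gas phase to the SMD (solvation model based on density) continuum model of toluene at B3LYP-D3(BJ)/def2-SVP, in electronic energy, moves the barrier, counted from the reactant at its lowest located minimum, by 0.2 kcal/mol, which counts as about the same.

For the climb itself, on the geometries optimised at B3LYP-D3(BJ)/def2-SVP, the saddle point's and those of the minima on both sides, the barrier in enthalpy above the minimum at the reactant end of the path in the gas phase comes to 11.3 kcal/mol at B3LYP-D3(BJ)/def2-SVP, 15.0 kcal/mol at M06-2X/6-31G(d), 15.0 kcal/mol at M06-2X/def2-TZVP, 13.6 kcal/mol at ωB97X-D/def2-TZVP and 13.0 kcal/mol at ωB97M-V/def2-TZVP. The blind forecast of 26.0 kcal/mol for the barrier in enthalpy above the minimum at the reactant end of the path at ωB97M-V/def2-TZVP//B3LYP-D3(BJ)/def2-SVP in the gas phase lies 13.0 kcal/mol over the calculated value.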